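On the ketene `O=[C:1]=[CH:3]Br`, the end carbon C3 carries a bromine atom and one hydrogen, and it is double-bonded to the central carbon C1. C1 carries the ketene oxygen, also by a double bond. On the aldehyde `C1COC([CH:7]=[O:8])O1`, the formyl carbon C7 carries one hydrogen and is double-bonded to the oxygen O8, and its remaining bond goes to a carbon of a dioxolane ring. That ring has five members: two oxygens, two methylene carbons, and one carbon that stands between the two oxygens and bears a hydrogen. This acetal carbon is the point of attachment, and the two ring oxygens are therefore each two bonds away from the formyl carbon.

The two molecules are joined at two places. C3-C7 forms, linking the ketene's end carbon to the formyl carbon, and C1-O8 forms, linking the ketene's central carbon to the aldehyde oxygen. In the same step, C3-C1 drops to a single bond and C7-O8 drops to a single bond. Every atom of both reactants stays in the one product, `O=[C:1]1[C@H:3](Br)[C@H:7](C2OCCO2)[O:8]1`.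

The product contains a new four-membered ring. Going round it, the atoms run C1, C3, C7, O8. C1 keeps its oxygen as a carbonyl group outside the ring, so C1 and O8 form an ester linkage within the ring. C3 keeps its bromine and its hydrogen, and it now stands between C1 and C7. C7 keeps its hydrogen and the dioxolane ring, and it now stands between C3 and O8. The bromine and the dioxolane ring thus sit on adjacent ring carbons, and both of these carbons are drawn as stereocentres with a defined configuration.

This reaction's class has a card, which rests on 36 reactions of our own computing; each is, as drawn, a [2+2] cycloaddition of a ketene with a carbonyl compound to a beta-lactone, and has a path that joins its two ends; all of them pair a monosubstituted ketene with an aliphatic aldehyde, and vary in the group on the ketene's end carbon and in the group that bears the formyl group. At ωB97M-V/def2-TZVP//B3LYP-D3(BJ)/def2-SVP in the gas phase, all energies are electronic; a barrier counts from the separated molecules. Eight of ten barriers of the card lie between 11.7 kcal/mol and 22.3 kcal/mol; the median is 17.1 kcal/mol. How far such an estimate carries, the members show: left out in turn and given the median of the others, they are missed by 3.3 kcal/mol on the mean; for 44% of them the estimate lies within two kcal/mol. The card's estimate for this reaction, made without it, comes to 17.2 kcal/mol. Calculated, the barrier is 16.6 kcal/mol. Among the card's barriers this one lies inside the span that holds eight of ten. At 0.6 kcal/mol too high, the estimate's miss is smaller than the card's mean error of 3.3 kcal/mol. At the saddle point, C3-C7 measures 2.17 Å to 2.48 Å in eight of ten of the card's reactions, 2.31 Å by the card's estimate and 2.23 Å in the calculation; C1-O8 measures 1.66 Å to 1.99 Å in eight of ten of the card's reactions, 1.87 Å by the card's estimate and 1.93 Å in the calculation. The saddle point is early, judged by how far the bond changes have come.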